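I start with the bonds to make and break in `CCC[C@@H:4]1[CH2:3][CH:5]=[N:9]1>>CCC/[CH:4]=[N:9]\[CH:5]=[CH2:3]`. The step drawn here, read from left to right, is a four-electron ring opening of a 1-azetine. One bond has to go: C3-C4 breaks. Nothing new forms between atoms that were apart. The other changes are changes of order. C3-C5 rises to a double bond. N9-C4 rises to a double bond. C5-N9 drops to a single bond. That makes four bonds to follow, and they share atoms.

I read the reactant next. `CCC[C@@H:4]1[CH2:3][CH:5]=[N:9]1` is a four-membered ring with three carbons and one nitrogen. The propyl chain hangs on C4, which also carries one hydrogen and is the stereocentre as drawn. C3 is the methylene of the ring. C5 carries one hydrogen and its double bond to N9.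

Now the other side. `[CH2:3]=[CH:5]/[N:9]=[CH:4]\CCC` is an open chain. I read along it. C3 is a terminal methylene, double-bonded to C5. C5 is single-bonded to N9. N9 is double-bonded to C4, and C4 carries the propyl chain. So the ring is gone, and the stereocentre at C4 is gone with it. N9 keeps the same two neighbours, C4 and C5, on both sides.

What I have to settle is plain. How high is the top of the path? Where along the path does it lie, counted by the bond changes? In how many stages do the bonds change? And does the step end below where it started, or above it?

Two conventions come before any number. Unless something else is named, an energy here is an electronic energy at B3LYP-D3(BJ)/def2-SVP in the gas phase, and a barrier is counted from the minimum at the reactant end of the path. Bond orders are Wiberg bond orders in the IAO basis.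

The bond to watch is C3-C4, the ring bond that breaks. I stop at a point on the climb and take its length and order. In the calculation, 27% into the stretch of the path in which the bonds change, the electronic energy at B3LYP-D3(BJ)/def2-SVP in the gas phase stands at 31.9 kcal/mol above the minimum at the reactant end of the path; C3-C4 is 2.01 Å long (bond order 0.76).

I note that and walk on. The next thing to find is the top of the path. Where does it stand? The transition state lies at 44% of the stretch of the path in which the bonds change. The climb to that saddle point comes out as a barrier in electronic energy above the minimum at the reactant end of the path at B3LYP-D3(BJ)/def2-SVP in the gas phase that comes to 36.7 kcal/mol. Beside it stands a barrier in electronic energy above the minimum at the reactant end of the path at ωB97M-V/def2-TZVP//B3LYP-D3(BJ)/def2-SVP in the gas phase that comes to 40.0 kcal/mol.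

I set both down and turn to the bonds at that place. How does the transition state sit, judged by the bond changes? Judged by how far the bond changes have come, the transition state is central.

Now the bond that breaks. At what place on the path has C3-C4 gone through the middle of its change? C3-C4 is half changed at 47% of the stretch of the path in which the bonds change.

Then the stages. How many are there? Along the path the bonds change in one stage.

One stop remains, on the far side of the saddle point. I look at C3-C4 again, in the same two numbers, length and bond order. Is a bond still there between those atoms? The calculation has it that 75% into the stretch of the path in which the bonds change, the electronic energy at B3LYP-D3(BJ)/def2-SVP in the gas phase stands at 23.6 kcal/mol above the minimum at the reactant end of the path; C3-C4 is 2.42 Å long (bond order 0.19). The point at 75% of that stretch is not the path's end: its energy stands 30.2 kcal/mol above the minimum at the product end of the path. The step has a -6.6 kcal/mol reaction energy in electronic energy between the minima at the two ends of the path at B3LYP-D3(BJ)/def2-SVP in the gas phase.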